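What could the forecaster see, and what not? It had the two drawn structures, the list of bonds that change, the level and the medium. It had no number from the calculation.

What do the structures show? The reactant `C[c:3]1o[c:9](=O)[n:8](C)[c:4]1O` is a five-membered ring that holds one oxygen and one nitrogen. C9 carries an exocyclic oxygen and stands between the ring oxygen and N8. N8 carries a methyl group, C4 a hydroxyl group, C3 a methyl group. The product `C[C:3]1(/[C:4](O)=[N:8]/C)O[C:9]1=O` is a three-membered ring of C3, the ring oxygen and C9. C4 and N8 now stand outside that ring, as an arm on C3.

Which bonds have to change? C9-C3 forms and N8-C9 breaks. In the drawing of the product N8-C4 rises to a double bond and C4-C3 drops to a single bond. The reacting atoms C3, C4, N8 and C9 form a ring of four atoms at the transition state.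

How did the forecaster reason toward the barrier? The forecaster reasoned that the reactant is held down by delocalisation over its flat ring. It thought that the three-membered product ring would be costly to build and that the arm on C3 would give back only part of what the reactant had. The forecaster concluded that the product should lie high above the reactant and that the step should be a very costly one. In the forecaster's view the two methyl groups would do little electronically, and the hydroxyl group on C4 would help too little to alter that.

How did it reason toward the transition state? The forecaster argued that a saddle point for such a step should look like the product. It expected the new carbon-carbon bond to be largely made and the carbon-nitrogen bond largely broken there. It guessed the same stretched distance for both bonds.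

What does the calculation give for the geometry? The saddle point shows C9-C3 at 1.76 Å and N8-C9 at 1.87 Å at the transition state.

How far have the bonds come? Here by bond order is meant the Wiberg bond order in the IAO basis, by charge the IAO charge, at B3LYP-D3(BJ)/def2-SVP on the data set's geometries. The calculation gives a bond order of 0.45 for C9-C3 at the transition state and a bond order of 0.46 for N8-C9. On each bond's share of its change: C9-C3 has made 47% of its change in bond order, and N8-C9 has made 59% of its change in bond order. On the average of the two: the two forming and breaking bonds have made 53% of their change in bond order on average. The calculation also gives a synchronicity of 0.89 at the transition state.

How high is the saddle point? For the energies, what follows is electronic energy at B3LYP-D3/TZVP in the gas phase wherever nothing else is named, with each barrier counted from the reactant as the data set optimised it on its own. The energies are the RGD1 data set's own, at B3LYP-D3/TZVP; the set assigned the saddle point to this reaction with a trained classifier and reports no path followed from it at a DFT level; bond orders and charges are ours, at B3LYP-D3(BJ)/def2-SVP on the data set's geometries. The calculation gives a barrier of 70.8 kcal/mol in electronic energy at B3LYP-D3/TZVP in the gas phase (above the reactant as the data set optimised it on its own). For the two sides it gives a reaction energy of 28.4 kcal/mol in electronic energy at B3LYP-D3/TZVP in the gas phase (between the molecules of the two sides, each as the data set optimised it on its own). For the way back it gives a reverse barrier of 42.4 kcal/mol in electronic energy at B3LYP-D3/TZVP in the gas phase (above the product as the data set optimised it on its own).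

What became of the guesses? On the barrier: the blind forecast of 62.0 kcal/mol for the barrier in electronic energy at B3LYP-D3/TZVP in the gas phase (above the reactant as the data set optimised it on its own) came out 8.8 kcal/mol too low. On the forming bond: the blind forecast of 1.90 Å for C9-C3 at the transition state came out 0.14 Å too long, which counts as a hit. On the breaking bond: the forecast of 1.90 Å for N8-C9 came out 0.03 Å too long, which counts as a hit. On the position of the saddle point: the blind forecast that the transition state would be late does not hold: this is a central transition state.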